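Start with the ring as it is drawn in `[H]/[C-:4]=[C:1]1\CNC(C)=[NH+:8]1`. It has five members. N8 is a ring nitrogen that carries a hydrogen and the positive formal charge, and it is doubly bonded to the ring carbon that holds the methyl group. That same carbon is also bonded to the second ring nitrogen, which has a hydrogen of its own and leads on to a methylene group. The methylene group is joined to C1, and C1 is joined to N8, which completes the ring. C1 has one more partner outside the ring: C4, drawn with a double bond to C1, one hydrogen and the negative formal charge. So plus and minus sit two bonds apart, with C1 between them.

The product `[H]/[N:8]=C(\C)NC[C:1]#[CH:4]` is an open chain. N8-C1 breaks, and the ring is gone with it. C1 and C4, drawn with a double bond in the ring compound, are drawn as a terminal alkyne in the chain. N8 keeps its hydrogen and its double bond to the methyl-bearing carbon, and the formal charges have vanished. The whole change reads `[H]/[C-:4]=[C:1]1\CNC(C)=[NH+:8]1>>[H]/[N:8]=C(\C)NC[C:1]#[CH:4]`.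

That leaves a handful of questions for the calculation. How long is N8-C1 at a given place on the way, and how much bond is left in it there? Where on the way does the transition state lie? How high is the climb out of the ring compound? And where does the energy stand once the ring is open?

Two conventions are needed for what follows. On the bonding side, charges are IAO charges and bond orders are Wiberg bond orders in the IAO basis. On the energy side, barriers are counted from the minimum at the reactant end of the path; unless something else is named they are given in electronic energy, in the gas phase, at B3LYP-D3(BJ)/def2-SVP.

The place to watch on the reactant side of the path is the bond between the charged nitrogen and C1. The calculation finds that 25% into the stretch of the path in which the bonds change, the electronic energy at B3LYP-D3(BJ)/def2-SVP in the gas phase stands at 5.6 kcal/mol above the minimum at the reactant end of the path; N8-C1 is 1.66 Å long (bond order 0.69).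

Next comes the question of where the top is. According to the calculation, the transition state lies at 37% of the stretch of the path in which the bonds change, and judged by how far the bond changes have come, the transition state is central. The ring bond itself can be placed on the same scale: N8-C1 is half changed at 41% of the stretch of the path in which the bonds change. As for the way the changes are spread over the route, along the path the bonds change in one stage.

Now the height of the top. For the ring opening the calculation gives a barrier of 7.2 kcal/mol in electronic energy above the minimum at the reactant end of the path at B3LYP-D3(BJ)/def2-SVP in the gas phase. With the second method on the same geometries it gives a barrier of 7.1 kcal/mol in electronic energy above the minimum at the reactant end of the path at ωB97M-V/def2-TZVP//B3LYP-D3(BJ)/def2-SVP in the gas phase.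

What remains is the product end, where the thing to look at is the gap between N8 and C1 and what is left of the bond across it. There the calculation finds that 99% into the stretch of the path in which the bonds change, the electronic energy at B3LYP-D3(BJ)/def2-SVP in the gas phase stands at -15.0 kcal/mol above the minimum at the reactant end of the path; N8-C1 is 2.40 Å long (bond order 0.05).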